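The forecaster reasoned from `COCc1ccc[n:9]c1.C1CC1[CH2:5][Br:4]>>COCc1ccc[n+:9]([CH2:5]C2CC2)c1.[Br-:4]` that N9 would attack C5 and drive out bromide in a single bimolecular displacement. As drawn, from left to right, this step is a Menshutkin-type alkylation of an azine at nitrogen by an alkyl halide. Let us name the molecules on the board: partner A is `COCc1ccc[n:9]c1`, which bears N9, and partner B is `[Br:4][CH2:5]C1CC1`, which bears Br4 and C5. Now we read the drawing. N9 stands in a six-membered ring, and one ring carbon separates it from the carbon that bears the methoxymethyl group. C5 is a methylene carbon joined to Br4 and to a ring of three carbons. N9-C5 forms and C5-Br4 breaks.

Let us follow the forecast from here. The forecaster argued that charge would separate along the path and that the polar medium would stabilise it only in part. It reasoned that the transition state would still carry partial charges, so the barrier above the neutral complex should stay in place. The forecaster thought the methoxymethyl group would pull weakly on N9 through its saturated linkage and raise the barrier slightly. The forecaster thought the three-membered ring would ease the substitution slightly through its bent bonds. It concluded that these two effects would roughly offset. For the geometry, the forecaster reasoned that C5-Br4 should be stretched beyond its normal length and that N9-C5 should remain longer than its final value. The forecaster concluded that the transition state would be central.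

Now we turn to the calculation. The optimised structure has a single imaginary frequency of 279i cm-1, and the path runs in one stage. The level is PBE0-D3(BJ)/def2-TZVP//B3LYP-D3(BJ)/ma-def2-SVP (with p functions on hydrogen) in a conductor-like polarizable continuum model of acetonitrile and the energies are given in electronic energy, unless something else is named; a barrier is counted from the complex of the two partners; the geometries were optimised in that medium too. We can look at the frontier orbitals of the two partners next. The gap from the HOMO of partner A to the LUMO of partner B at B3LYP-D3(BJ)/ma-def2-SVP (with p functions on hydrogen), 6.6 eV, and the gap from the HOMO of partner B to the LUMO of partner A at B3LYP-D3(BJ)/ma-def2-SVP (with p functions on hydrogen), 6.5 eV, are about the same. How is the climb shared out between the partners? The 0.4 kcal/mol of electronic energy to distort partner A, the 14.6 kcal/mol of electronic energy to distort partner B and the electronic interaction energy of -6.5 kcal/mol between them add up to the barrier of 8.5 kcal/mol in electronic energy above the separated molecules at B3LYP-D3(BJ)/ma-def2-SVP (with p functions on hydrogen) in a conductor-like polarizable continuum model of acetonitrile. The height we came for is a 17.1 kcal/mol barrier in electronic energy above the complex of the two partners at PBE0-D3(BJ)/def2-TZVP//B3LYP-D3(BJ)/ma-def2-SVP (with p functions on hydrogen) in a conductor-like polarizable continuum model of acetonitrile, and the blind forecast of 23.0 kcal/mol for the barrier in electronic energy above the complex of the two partners at PBE0-D3(BJ)/def2-TZVP//B3LYP-D3(BJ)/ma-def2-SVP (with p functions on hydrogen) in a conductor-like polarizable continuum model of acetonitrile came out 5.9 kcal/mol too high. The step as a whole comes to a -20.2 kcal/mol reaction energy in electronic energy between the minima at the two ends of the path at PBE0-D3(BJ)/def2-TZVP//B3LYP-D3(BJ)/ma-def2-SVP (with p functions on hydrogen) in a conductor-like polarizable continuum model of acetonitrile.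

Let us go back to the geometry on the board. For the breaking bond, our starting value is C5-Br4 at 2.01 Å at the reactant end of the path. Along the path we reach C5-Br4 at 2.56 Å at the transition state, and the forecast of 2.38 Å for C5-Br4 came out 0.18 Å too short. Turning to the forming bond, the structure has N9-C5 at 2.37 Å. The forecast of 2.12 Å for N9-C5 came out 0.25 Å too short. The product side of the board shows N9-C5 at 1.50 Å at the product end of the path.

How far have the bonds come, and where has the charge gone? Charges are IAO charges and bond orders are Wiberg bond orders in the IAO basis, at B3LYP-D3(BJ)/ma-def2-SVP (with p functions on hydrogen). For the leaving atom we read -0.17 e on Br4 at the reactant end of the path, then -0.66 e on Br4 at the transition state. For the attacking atom we read -0.33 e on N9 at the reactant end of the path, then -0.23 e on N9 at the transition state. The bonds themselves show an N9-C5 bond order of 0.21 and a C5-Br4 bond order of 0.43. Looking at the motion across the barrier, N9-C5 makes up 49% of the stretching of the two forming and breaking bonds in the imaginary mode, and C5-Br4 makes up 51% of the stretching of the two forming and breaking bonds in the imaginary mode. As for progress, N9-C5 has made 22% of its change in bond order at the transition state, and C5-Br4 has made 54% of its change in bond order. The two forming and breaking bonds have made 38% of their change in bond order on average. The blind forecast that the transition state would be central does not hold: the transition state is early.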